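How high is the barrier in this step, `O=Cc1ccccc1[C:5]1=[CH:4][C:10](=[O:7])[C:1](=[O:2])[O:6]1>>O=Cc1ccccc1[C:5]([CH:4]=[C:10]=[O:7])=[O:6].[C-:1]#[O+:2]`, and what does its transition state look like?

On seeing these structures, the forecaster pictured C1 and O2 leaving the ring as carbon monoxide and the other four ring atoms unfolding into an open chain. As drawn, from left to right, this step is a loss of carbon monoxide from a furan-2,3-dione to an alpha-oxoketene.

Let us read the reactant slowly, atom by atom. The ring has five members: O6, C1, C10, C4 and C5. C1 carries O2 and C10 carries O7, so the ring holds two adjacent carbonyl groups. C4 bears a hydrogen and is joined to C5 by a double bond. C5 also carries the benzene ring, and the neighbouring carbon of that benzene ring bears a formyl group. The two bonds that break are O6-C1 and C1-C10, and both of them end at C1. In the same step, O6-C5 rises to a double bond, C4-C5 drops to a single bond, C10-C4 rises to a double bond and C1-O2 rises to a triple bond.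

How far does each of the two breaking bonds stretch at the transition state? The forecaster reasoned that the two bonds had different characters, so that they should stretch unequally. It expected O6-C1, the more polar of the pair, to gain the most from electron release by the enol ester oxygen and the aryl group on C5. The forecaster concluded that O6-C1 would be stretched further and that C1-C10 would lag somewhat behind, and it guessed a length for each.

The look of the transition state came from the same picture. Both bonds were expected to be past their reactant lengths, so the transition state should sit a bit beyond the midpoint. The forecaster reasoned that the carbon monoxide fragment would still be clearly attached and that the ketene and ketone would be unfinished. It concluded that the transition state would be central. The forecaster expected this ring to need heating but no extreme conditions; from that it inferred a barrier height.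

Now we can turn to the calculation and take one item at a time. Begin with the carbon-oxygen bond at C1. The calculation has O6-C1 measuring 1.39 Å at the reactant end of the path and then O6-C1 measuring 2.06 Å at the transition state. The forecast of 2.02 Å for O6-C1 is 0.04 Å shorter than the calculated value and counts as a hit.

The carbon-carbon bond is the second item. The optimised structures give C1-C10 measuring 1.56 Å at the reactant end of the path and then C1-C10 measuring 2.06 Å at the transition state. For this bond, the forecast of 1.88 Å for C1-C10 is 0.18 Å shorter than the calculated value.

What motion carries the molecule over the saddle point? The saddle point has a single imaginary frequency of 287i cm-1. O6-C1 makes up 36% of the stretching of the two breaking bonds in the imaginary mode, and C1-C10 makes up 64% of the stretching of the two breaking bonds in the imaginary mode.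

Lengths are one measure, and bond orders are another. The charges are IAO charges and the bond orders are of Wiberg's kind, in the IAO basis, at B3LYP-D3(BJ)/def2-SVP. For the two bonds that break, the saddle point shows O6-C1 with a bond order of 0.25 at the transition state and C1-C10 with a bond order of 0.38. Along the chain that remains, the same structure has O6-C5 with a bond order of 1.58, C4-C5 with a bond order of 1.22 and C10-C4 with a bond order of 1.43. The two carbonyl units at the ends of the breaking bonds have C1-O2 with a bond order of 2.39 and C10-O7 with a bond order of 1.95.

Now the charges, each beside its value in the reactant. The calculation places -0.30 e on O6 at the reactant end of the path and then -0.39 e on O6 at the transition state. At the carbon that leaves, the pair is 0.47 e on C1 at the reactant end of the path and then 0.28 e on C1 at the transition state. The ketene carbon has 0.30 e on C10 at the reactant end of the path and then 0.43 e on C10 at the transition state.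

How far has each breaking bond come? O6-C1 stands at 75% of its change in bond order, and C1-C10 stands at 57% of its change in bond order. On average the two breaking bonds stand at 66% of their change in bond order. Along the path the bonds change in one stage. On the look of the saddle point, the blind forecast that the transition state would be central does not hold: this is a late transition state.

That leaves the energies. The level is ωB97M-V/def2-TZVP//B3LYP-D3(BJ)/def2-SVP in the gas phase and the energies are given in electronic energy, unless something else is named; a barrier is counted from the minimum at the reactant end of the path. Next comes a reaction energy of 11.1 kcal/mol in electronic energy between the minima at the two ends of the path at ωB97M-V/def2-TZVP//B3LYP-D3(BJ)/def2-SVP in the gas phase. The step itself demands a 27.4 kcal/mol barrier in electronic energy above the minimum at the reactant end of the path at ωB97M-V/def2-TZVP//B3LYP-D3(BJ)/def2-SVP in the gas phase. The blind forecast of 32.0 kcal/mol for the barrier in electronic energy above the minimum at the reactant end of the path at ωB97M-V/def2-TZVP//B3LYP-D3(BJ)/def2-SVP in the gas phase lies 4.6 kcal/mol over the calculated value.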